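Start with the groups around the reacting atoms in this drawing: `CC(=O)[C:7]#[N+:9][O-:5].CC(C)N(C)[C:3]#[N:4]>>CC(=O)[c:7]1[n:9][o:5][c:3](N(C)C(C)C)[n:4]1`. As drawn, from left to right, this step is a 1,3-dipolar cycloaddition of a nitrile oxide to a cyano group. In `CC(=O)[C:7]#[N+:9][O-:5]`, C7 carries an acetyl group, whose carbonyl carbon is bonded straight to C7. Along the chain C7, N9, O5, the nitrogen N9 bears the formal plus charge and the oxygen O5 the formal minus charge, with nothing further attached to O5. In `CC(C)N(C)[C:3]#[N:4]`, C3 carries an amine nitrogen with one methyl group and one isopropyl group on it, and N4 is the bare end of the cyano group. Neither C7 nor C3 bears a hydrogen. Two bonds form: C7-N4 joins the nitrile oxide carbon to the cyano nitrogen, and O5-C3 joins the nitrile oxide oxygen to the cyano carbon. C7-N9 is drawn as a triple bond in the nitrile oxide and as a ring bond in `CC(=O)[c:7]1[n:9][o:5][c:3](N(C)C(C)C)[n:4]1`. N4-C3 is drawn as a triple bond in the cyano group and as a ring bond in that same product. Both formal charges are gone from the product. Its ring reads C7, N9, O5, C3, N4 around the circuit. No structure was relaxed in a solvent model: each such model acts on the gas-phase geometries as they are; each barrier stands above the separated molecules; all barriers rest on electronic energies from B3LYP-D3(BJ)/def2-SVP. From the gas phase to a conductor-like polarizable continuum model of toluene this step's barrier goes from 5.6 kcal/mol to 8.2 kcal/mol, and the shift is +2.6 kcal/mol. Looking at all 66 counted steps of this class, the shift of the barrier has +2.0 kcal/mol as its median and +1.4 kcal/mol to +2.7 kcal/mol as the span of eight in ten; this step belongs to those counted and lies within that span. Where a further step of this class comes in, the barrier in the gas phase plus 2.0 kcal/mol serves as the estimate of the one in the conductor-like model of toluene, plus or minus 0.7 kcal/mol, the farthest that the span runs from its median; such a margin leaves the continuum model's own error aside. For the step at hand, 5.6 kcal/mol plus 2.0 kcal/mol gives 7.6 kcal/mol, beside 8.2 kcal/mol computed in the conductor-like model of toluene, so that 0.6 kcal/mol lies between the two, inside the margin; the barrier in the gas phase, left as it is, lies 2.6 kcal/mol from the value computed in the conductor-like model of toluene.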